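In `Clc1ccccc1[C:5]([O:6][CH2:1][CH:7]=[CH2:3])=[CH2:2]>>Clc1ccccc1[C:5](=[O:6])[CH2:2][CH2:3][CH:7]=[CH2:1]`, C5 carries three groups as drawn: a phenyl ring with a chlorine on the carbon next to the point of attachment, the ether oxygen O6, and a double bond to the methylene end C2. O6 in turn is bonded to the methylene carbon C1, and C1 to C7, a carbon with one hydrogen that is doubly bonded to the terminal methylene C3. Read along the skeleton, the atoms C2, C5, O6, C1, C7 and C3 make an open chain of six, with a carbon-carbon double bond at each end of it and the single bond O6-C1 in its middle. The terminal carbons C2 and C3 bear only hydrogen. They are unconnected in the reactant, and the product shows them joined as neighbouring methylene groups. So C2-C3 forms, and O6-C1 breaks. On the oxygen side, C5-O6 rises to a double bond and C2-C5 drops to a single bond, so that C5 becomes the carbonyl carbon of an aryl ketone. On the other side, C1-C7 rises to a double bond and C7-C3 drops to a single bond. C1, once the carbon on oxygen, is now the terminal methylene of an alkene, and C3, once a terminal methylene, is bonded into the chain. The three carbons C1, C7 and C3 stay linked to one another, but they are attached to the rest of the molecule through C1 in the reactant and through C3 in the product. The chlorophenyl ring stays on C5 on both sides of the arrow, and no bond of that ring changes. Reactant and product are isomers, so the whole step is a rearrangement within one molecule. At the saddle point the reacting atoms form a ring of six atoms, in the shape of a boat. How high is the barrier to this reorganisation?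

No structure was relaxed in a solvent: each number there rests on single points at the gas-phase geometries and is set against the gas phase; energies are electronic, at B3LYP-D3(BJ)/def2-SVP, the barrier counted from the minimum at the reactant end of the path; 0.5 kcal/mol or less counts as about the same. The calculation gives this step a barrier of 27.0 kcal/mol in the gas phase. In acetonitrile the conductor-like model lowers the barrier by 1.1 kcal/mol and SMD lowers it by 1.1 kcal/mol. In toluene the conductor-like model lowers the barrier by 0.6 kcal/mol and SMD lowers it by 0.6 kcal/mol. Between the two solvents in the conductor-like model the barrier differs by 0.5 kcal/mol, which counts as about the same. Charges are IAO charges. The labelled atoms are, as drawn, C2, C5, O6, C1, C7 and C3, the six atoms of the open chain, and at them C2-C3 forms, O6-C1 breaks, C5-O6 rises to a double bond, C1-C7 rises to a double bond, C2-C5 drops to a single bond and C7-C3 drops to a single bond. The labelled atoms bear 0.14 e more charge, whatever its sign, at the transition state than at the reactant end of the path. In every 100 steps computed alike whose labelled atoms bear over 0.10 e more charge, signs aside, at the transition state, acetonitrile in the conductor-like model lowers the barrier in 64, raises it in 16 and leaves it about the same in 20: this step belongs to the 64 with the lower barrier; in SMD acetonitrile lowers this step's barrier.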